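The forecaster judged at first sight that neither molecule would be strongly polarized toward the other. The step as drawn is `N#CC[N:3]=[N+:5]=[N-:7].C/[CH:8]=[CH:2]/C1CCC1>>C[C@@H:8]1[N:7]=[N:5][N:3](CC#N)[C@H:2]1C1CCC1`. As drawn, from left to right, this step is a 1,3-dipolar cycloaddition of an azide to an alkene. Partner A is `N#CC[N:3]=[N+:5]=[N-:7]`, which bears N3, N5 and N7, and partner B is `C/[CH:8]=[CH:2]/C1CCC1`, which bears C2 and C8. N3 carries the cyanomethyl group, C2 the cyclobutyl ring and C8 the methyl group. Two bonds form, N3-C2 and N7-C8. The product ring holds five atoms, three nitrogens and two carbons.

How high should the climb be? The forecaster reasoned that the cyano group on partner A would lower the orbitals of the azide somewhat. The forecaster argued that the filled orbital of partner B and the empty orbital of partner A would then be the pair that interact. The forecaster judged this effect to be slight because the cyano group would act from one carbon away. The forecaster concluded that the barrier should be the ordinary one of an azide and a plain alkene.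

What should the two new bonds look like at the saddle point? The forecaster assumed that N7 would be the more reactive end of the azide. The forecaster expected N7-C8 to be a little shorter than N3-C2 because N3 carries the alkyl group.

And where on the path should the saddle point lie? The forecaster concluded that the transition state should be central because the step would be only mildly exothermic against that barrier.

What does the calculation make of the height? Here the level is ωB97M-V/def2-TZVP//B3LYP-D3(BJ)/def2-SVP in the gas phase, energies are told in electronic energy and a barrier is measured from the separated molecules, save where something else is named. Between the two sides of the step lies a -36.9 kcal/mol reaction energy at ωB97M-V/def2-TZVP//B3LYP-D3(BJ)/def2-SVP in the gas phase, in electronic energy, between the separate, relaxed molecules of the two sides. At this level and by this measure, the step is more exothermic than the forecaster expected. The climb on the way to the ring comes out as a barrier of 17.7 kcal/mol at ωB97M-V/def2-TZVP//B3LYP-D3(BJ)/def2-SVP in the gas phase, in electronic energy, above the separated molecules. The blind forecast of 20.0 kcal/mol for the barrier in electronic energy above the separated molecules at ωB97M-V/def2-TZVP//B3LYP-D3(BJ)/def2-SVP in the gas phase lies 2.3 kcal/mol over the calculated value.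

Which geometry belongs to that saddle point? The path runs in one stage, and the saddle point has a single imaginary frequency of 325i cm-1. The reacting atoms N3, N5, N7, C8 and C2 form a ring of five atoms there. The optimised structure has an N3-C2 distance of 2.23 Å at the transition state. The forecast of 2.30 Å for N3-C2 is 0.07 Å longer than the calculated value and counts as a hit. The other new bond comes in with an N7-C8 distance of 2.10 Å. The forecast of 2.15 Å for N7-C8 is 0.05 Å longer than the calculated value and counts as a hit. The ring at the close of the step has an N3-C2 distance of 1.47 Å at the product end of the path and an N7-C8 distance of 1.49 Å. As for the motion across the saddle, of the stretching of the two forming bonds in the imaginary mode, N3-C2 makes up 36%; of the stretching of the two forming bonds in the imaginary mode, N7-C8 makes up 64%.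

The electrons come next, and by bond order is meant the Wiberg bond order in the IAO basis, by charge the IAO charge, at B3LYP-D3(BJ)/def2-SVP. The new bonds show N3-C2 with a bond order of 0.28 at the transition state and N7-C8 with a bond order of 0.37. In the azide chain stand N3-N5 with a bond order of 1.40 and N5-N7 with a bond order of 2.07, and the alkene carbons share C2-C8 with a bond order of 1.51.

What happens to the charges on the atoms that meet? N3 moves from a charge of -0.29 e on N3 at the reactant end of the path to a charge of -0.24 e on N3 at the transition state. C2 moves from a charge of -0.14 e on C2 at the reactant end of the path to a charge of -0.07 e on C2 at the transition state. At the opposite end, N7 moves from a charge of -0.15 e on N7 at the reactant end of the path to a charge of -0.16 e on N7 at the transition state, and C8 moves from a charge of -0.13 e on C8 at the reactant end of the path to a charge of -0.12 e on C8 at the transition state.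

That leaves the place of the saddle point on the path. N3-C2 stands at 29% of its change in bond order, and N7-C8 stands at 38% of its change in bond order. On average the two forming bonds stand at 33% of their change in bond order. The two new bonds have a synchronicity of 0.86 at the transition state. The blind forecast that the transition state would be central does not hold: the saddle point is early.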